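The question is how far along its path the saddle point of the step `[CH2:2]=[O+:9][O-:4].COC(=O)[C:8](Cl)=[CH2:3]>>COC(=O)[C@:8]1(Cl)[O:4][O:9][CH2:2][CH2:3]1` lies, and where that position stands among the steps of its class.

C2-C3 forms and O4-C8 forms, and these are the two new bonds that the step has to make. C2-O9 drops to a single bond and C3-C8 drops to a single bond; nothing breaks outright. As drawn, from left to right, this step is a 1,3-dipolar cycloaddition of a carbonyl oxide to an alkene.

The carbonyl oxide `[CH2:2]=[O+:9][O-:4]` is a chain of three heavy atoms: C2, then O9, then O4. C2 is a methylene end, bearing two hydrogen atoms, and it is double-bonded to O9. O9 is the central atom, with a formal positive charge, and it is singly bonded to O4, the terminal atom, with a formal negative charge. So the two ends of this molecule are C2 and O4, and each of them takes up a new bond.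

The alkene `COC(=O)[C:8](Cl)=[CH2:3]` has its double bond between C3 and C8. C3 is a methylene end, bearing two hydrogen atoms. C8 bears two groups: a chlorine atom and a methyl ester group, whose carbonyl carbon is bonded directly to C8. C8 thus carries no hydrogen atom, and it is the substituted end of the alkene.

The pairing of the ends can be read from the labels. The methylene end C2 of the carbonyl oxide meets the methylene end C3 of the alkene, and the terminal oxygen O4 meets the substituted carbon C8. O9 takes up no new bond; it stays joined to O4 and ends up singly bonded to C2.

The product is `COC(=O)[C@:8]1(Cl)[O:4][O:9][CH2:2][CH2:3]1`. Its ring has five atoms, three of them carbon and two of them oxygen, and the two oxygen atoms are neighbours. Going round it from C8, one passes O4, O9, C2 and C3 and returns to C8. C2 and C3 are now two methylene groups joined to each other. C8 keeps the chlorine atom and the ester group, and as drawn it is a stereocentre of the product. The bond to chlorine and the bonds within the ester group stay as they are in the drawn structures. The transition state of this step has the exo shape, with the ester carbonyl group s-cis to the reacting C3-C8 double bond.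

Energies are electronic, at B3LYP-D3(BJ)/def2-SVP in the gas phase, counted from the complex of the two partners; how far a bond has come means the share made of its change in Wiberg bond order between the path's two ends. The barrier comes to 1.8 kcal/mol, the reaction energy to -56.8 kcal/mol. The saddle point in numbers: C2-C3 2.36 Å (bond order 0.24) and O4-C8 2.48 Å (bond order 0.14). The 66 steps of its class, computed alike, have a median of 21% for how far the two forming bonds have come at the saddle point, and eight of ten lie between 17% and 27%; here it is 17% on the mean: this step lies at the lower edge of that span, within a point of its end. Halved at the median of their reaction energies, -52.5 kcal/mol, these steps show a median of 20% at the saddle points of the more downhill half and of 25% in the other half: in this class the bonds have come less far at the saddle points of the more downhill steps; this step is of the more downhill half. Three classes, computed alike and ordered by their median reaction energies, each with that median and, behind it, the median of how far the bonds have come at its saddle points: this step's class, 66 steps: -52.5 kcal/mol, 21%; a 1,3-dipolar cycloaddition of a nitrile sulfide to an alkene, 701 steps: -34.9 kcal/mol, 27%; a [1,5]-sigmatropic shift of an acyl group around a cyclopentadiene ring, 138 steps: -1.4 kcal/mol, 50%. Within 6 points of the median of this step's class: there lie eight of ten or more of its steps, and so much a next step of the class has to allow for; less far the more downhill that next step is. At the more reliable ωB97M-V/def2-TZVP the median reaction energy for the 1,3-dipolar cycloaddition of a nitrile sulfide to an alkene would be about -45 kcal/mol in place of -34.9 kcal/mol.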